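The 2-furyl member: `C[C:9]#[N+:5][C-:6](c1ccco1)[CH:4]=[C:1](C)[CH3:3]>>C/[CH:9]=[N:5]/[C:6](c1ccco1)=[CH:4]\[C:1](C)=[CH2:3]`. The 4-bromophenyl member: `C[C:9]#[N+:5][C-:6](c1ccc(Br)cc1)[CH:4]=[C:1](C)[CH3:3]>>C/[CH:9]=[N:5]/[C:6](c1ccc(Br)cc1)=[CH:4]\[C:1](C)=[CH2:3]`.

The pair shown is made of two reactions of a single class: each time, from left to right as drawn, a [1,6] shift of hydrogen from a methyl group, cis to the dipole on the far carbon of the vinyl group, to the nitrile carbon of a C-vinyl nitrile ylide, giving a 2-azatriene.

The 2-furyl member and the 4-bromophenyl member share one chain on the left-hand side. C9 carries a methyl group and is triply bonded to N5, N5 is joined to C6, C6 to C4, and C4 is double-bonded to C1. C1 carries two methyl groups, and the carbon of one of them is C3, which holds H3. N5 bears a formal plus charge and C6 a formal minus charge.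

The right-hand side of each reaction is an open chain with no formal charges. The H3-C9 bond forms, and the H3-C3 bond breaks. C3-C1 rises to a double bond, which makes C3 a methylene end. C4-C6 rises to a double bond, and C1-C4 drops to a single bond. The triple bond between carbon and nitrogen on the left-hand side is a double bond on the right-hand side.

The one group that is changed is the group on C6: a 2-furyl ring in the 2-furyl member and a 4-bromophenyl ring in the 4-bromophenyl member. On both sides of each reaction it sits directly on C6, an end of C4-C6 and the neighbour of N5. Counted along the chain, C9 lies two bonds from C6 and C3 lies three bonds from it.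

Lower means further towards the negative; at 1.0 kcal/mol or less apart, two reaction energies are too close to call; both reaction energies are defined alike: the difference between the reactant and the product, each at its lowest located minimum, with the left-hand side subtracted; what is compared throughout is the electronic reaction energy in the gas phase; reactants and products keep the structures optimised at B3LYP-D3(BJ)/def2-SVP, at whichever level their energy is computed.

Taken at B3LYP-D3(BJ)/def2-SVP, the reaction energy is -20.5 kcal/mol in the 2-furyl member's case and -18.5 kcal/mol in the 4-bromophenyl member's: a difference of 2.0 kcal/mol, and the 2-furyl member lies lower.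

At ωB97M-V/def2-TZVP the reaction energy of the 2-furyl member is -25.2 kcal/mol and that of the 4-bromophenyl member -23.0 kcal/mol: the 2-furyl member is lower in reaction energy by 2.2 kcal/mol.

Subtracting the 2-furyl member's reaction energy from the 4-bromophenyl member's gives the energy of a formal exchange: the 4-bromophenyl member's reaction forwards, the 2-furyl member's backwards.

Between B3LYP-D3(BJ)/def2-SVP and ωB97M-V/def2-TZVP the shifts in reaction energy are -4.7 kcal/mol for the 2-furyl member, -4.5 kcal/mol for the 4-bromophenyl member; the difference between the two changes by 0.2 kcal/mol, from +2.0 kcal/mol to +2.2 kcal/mol.

From 113 reactions of this class 123 pairs were formed and counted: the median shift of a reaction energy is 3.7 kcal/mol in size, the median change of a difference 0.7 kcal/mol; eight in ten differences change by 1.2 kcal/mol or less; ranking is possible at B3LYP-D3(BJ)/def2-SVP for 88 pairs: at ωB97M-V/def2-TZVP the ranking comes out the same in 69, opposite in none, too close to call in 19; the pairs counted for the class include this pair.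

Looking ahead to the next pair of this class, carry the difference at B3LYP-D3(BJ)/def2-SVP over unchanged; eight times out of ten the difference at ωB97M-V/def2-TZVP lies within 1.2 kcal/mol of that; the lower member stays the lower in 69 of 88 pairs that can be ranked; single reaction energies are shifted at least twice as much, 3.7 kcal/mol against 0.7 kcal/mol in the median; the 1.2 kcal/mol reflects how the differences scatter, not how accurate either level is.

Held against that rule, this pair's difference changes by 0.2 kcal/mol, within the rule's 1.2 kcal/mol; the 2-furyl member stays the lower member, at B3LYP-D3(BJ)/def2-SVP and at ωB97M-V/def2-TZVP.

How often such an estimate holds was counted on some computed cases of the class; for further cases it may hold less often.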